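Which bonds have to be made and broken here, and between which labelled atoms? Read the reaction as drawn: `CCC(=O)[C:6]1=[CH:2][CH2:1][C:4](=[O:8])[C@H:3]1C>>CCC(=O)/[C:6]([CH:2]=[CH2:1])=[CH:3]/C.[C-:4]#[O+:8]`. As drawn, from left to right, this step is a cheletropic loss of carbon monoxide from a cyclic ketone to a diene. Take the breaking: C1-C4 and C3-C4 break, and no bond forms between atoms that were apart. What is the reactant? It is a five-membered ring of C6, C2, C1, C4 and C3, with the ketone carbon C4 double-bonded to O8 and flanked by C1 and C3. What sits at the two carbons that lose C4? C1 is a methylene carbon joined to C2. C3 carries one hydrogen and a methyl group, and it is a stereocentre as drawn. The ring double bond is C2-C6, and C6 bears a propanoyl group. In the diene, C2-C6 drops to a single bond, while C1-C2 and C6-C3 each rise to a double bond. There you have an open chain, with a methylene end at C1 and the methyl group on C3 drawn trans to the propanoyl group across C6-C3. And C4 and O8? They make up carbon monoxide, drawn with a triple bond between them, a formal negative charge on C4 and a formal positive charge on O8. The barriers told here are electronic energies, all at B3LYP-D3(BJ)/def2-SVP; the zero of every barrier is the reactant at its lowest located minimum; no structure was relaxed in a solvent model: each such model acts on the gas-phase geometries as they are. From the gas phase to a conductor-like polarizable continuum model of toluene this step's barrier goes from 54.4 kcal/mol to 55.6 kcal/mol: a change of +1.2 kcal/mol. Taking the 453 counted steps of the class together, the shift of the barrier has +1.1 kcal/mol as its median and +0.6 kcal/mol to +1.4 kcal/mol as the span of eight in ten; this step belongs to those counted and lies within that span. With a further step of the class in view, the barrier in the conductor-like model of toluene is estimated as the one in the gas phase plus 1.1 kcal/mol; the margin on that is 0.5 kcal/mol, the farthest that the span runs from its median; the margin takes up the spread of the shift: how near a continuum model comes to a real solvent is another matter. This step's barrier by the rule is 54.4 kcal/mol plus 1.1 kcal/mol, which is 55.5 kcal/mol; the calculation in the conductor-like model of toluene gives 55.6 kcal/mol, a distance of 0.1 kcal/mol, inside the margin; without the 1.1 kcal/mol of the rule the gap is 1.2 kcal/mol.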